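Start with the drawing and with what sits on the reacting atoms: `O=[N+]([O-])c1ccc(-c2cc[c:9](-[c:1]3[n:6][o:4][c:2](=O)[o:7]3)cn2)cc1>>O=[C:2]=[O:4].O=[N+]([O-])c1ccc(-c2cc[c:9]([N:6]=[C:1]=[O:7])cn2)cc1`. C9 is a pyridine carbon with a hydrogen-bearing ring carbon on each side, and one of those two neighbours is bonded to the ring nitrogen. The pyridine carbon para to C9 carries a phenyl ring, and that phenyl ring has a nitro group para to the bond between the two rings. The substituent on C9 is the reacting part of the starting molecule, a five-membered ring of two carbons, two oxygens and one nitrogen. Its carbon C1 is the atom bonded to C9, and C1 has N6 and O7 as its ring neighbours. O4 stands between N6 and C2, and C2 carries a carbonyl oxygen and closes the ring through O7. Neither C1 nor C2 bears a hydrogen. The ring comes apart in this reaction: N6-O4 breaks, C2-O7 breaks and C9-C1 breaks, and C9-N6 forms, which hands the pyridine ring from C1 over to N6. C2 departs with O4 and its carbonyl oxygen as carbon dioxide, and O4-C2 rises to a double bond. C1-O7 rises to a double bond as well, and C9 now bears an isocyanate group through N6.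

50 reactions that we have computed ourselves make up a card (the numbers of one class's reactions, counted together) of this reaction's class: each is, as drawn, a loss of carbon dioxide from a dioxazolone to an isocyanate (the Lossen type); all of them start from a 1,4,2-dioxazol-5-one whose position 3 bears a pyridin-3-yl ring with a group at its own position 6. All energies here are electronic, at ωB97M-V/def2-TZVP//B3LYP-D3(BJ)/def2-SVP in the gas phase, and a barrier is measured from the minimum at the reactant end of the path. Half of the card's barriers lie under 44.5 kcal/mol, half over it; the middle eight tenths reach from 44.1 kcal/mol to 45.0 kcal/mol. On its own members, one left out at a time, the card's estimate errs by 0.3 kcal/mol on the mean and stays within two kcal/mol for 100% of them. The other members' median gives this reaction 44.5 kcal/mol. This reaction's barrier from the calculation itself is 44.8 kcal/mol. This reaction's barrier falls inside the span of eight of ten of the card's barriers. The estimate missed by 0.3 kcal/mol, too low; that is about as large as the card's mean error of 0.3 kcal/mol. At the saddle point, eight of ten of the card's reactions show C9-N6 at 2.13 Å to 2.16 Å; estimate 2.15 Å, calculation 2.16 Å; eight of ten of the card's reactions show C9-C1 at 1.52 Å to 1.53 Å; estimate 1.52 Å, calculation 1.53 Å; eight of ten of the card's reactions show N6-O4 at 1.91 Å to 1.95 Å; estimate 1.93 Å, calculation 1.91 Å; eight of ten of the card's reactions show C2-O7 at 2.06 Å to 2.20 Å; estimate 2.13 Å, calculation 2.17 Å.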